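A: Start with the drawing, `O=[C:8]1[C@@H:2]2[C@@H](c3ccccc3Cl)C[C@@H:4]([CH:6]=[CH:7]2)[O:1]1>>O=[C:8]=[O:1].Clc1ccccc1[C@H]1C[CH:4]=[CH:6][CH:7]=[CH:2]1`. C8 carries the carbonyl oxygen and is bonded to C2 and to the ring oxygen O1, and O1 is bonded to C4. C2 sits next to the carbon bearing the chlorophenyl group, and C4 sits next to a methylene carbon. The double bond between C6 and C7 links C4 and C2 across the ring.

B: What must change?

A: Two bonds break, C2-C8 and C4-O1. C2-C7 rises to a double bond, C6-C4 rises to a double bond, and C7-C6 drops to a single bond. O1-C8 rises to a double bond in the carbon dioxide that leaves. As drawn, from left to right, this step is a retro-Diels-Alder loss of carbon dioxide from the bicyclic adduct of a 2-pyrone and an alkene.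

B: What would one expect from that?

A: The forecaster expected a symmetry-allowed fragmentation through a single transition state, with no strong electronic push needed. It reasoned that the barrier should be that of an ordinary thermal loss of carbon dioxide. The forecaster reasoned that the two lost sigma bonds would be paid back by the conjugated diene and the strong bonding in carbon dioxide. It concluded that the step should run downhill in electronic energy.

B: Before any number, which energy do we mean?

A: Unless something else is named, an energy here is an electronic energy at ωB97M-V/def2-TZVP on geometries from B3LYP-D3(BJ)/def2-SVP in the gas phase, and a barrier is counted from the reactant at its lowest located minimum.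

B: How high is the step, then?

A: The calculation finds a barrier in electronic energy above the reactant at its lowest located minimum at ωB97M-V/def2-TZVP//B3LYP-D3(BJ)/def2-SVP in the gas phase that comes to 38.7 kcal/mol. The blind forecast of 33.0 kcal/mol for the barrier in electronic energy above the reactant at its lowest located minimum at ωB97M-V/def2-TZVP//B3LYP-D3(BJ)/def2-SVP in the gas phase was 5.7 kcal/mol too low.

B: Now walk through the kinds of energy.

A: Zero-point energy gives a barrier in electronic energy with zero-point energy above the reactant at its lowest located minimum at ωB97M-V/def2-TZVP//B3LYP-D3(BJ)/def2-SVP in the gas phase that comes to 36.0 kcal/mol. Enthalpy comes next, with a barrier in enthalpy above the reactant at its lowest located minimum at ωB97M-V/def2-TZVP//B3LYP-D3(BJ)/def2-SVP in the gas phase that comes to 36.4 kcal/mol. Free energy shows a barrier in free energy (harmonic, 1 atm) above the reactant at its lowest located minimum at ωB97M-V/def2-TZVP//B3LYP-D3(BJ)/def2-SVP in the gas phase that comes to 35.4 kcal/mol.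

B: And the low modes?

A: The Grimme treatment has a barrier in free energy (low modes after Grimme, 1 atm) above the reactant at its lowest located minimum at ωB97M-V/def2-TZVP//B3LYP-D3(BJ)/def2-SVP in the gas phase that comes to 35.6 kcal/mol.

B: What is the standard state?

A: For a dissolved species, the standard state is the reference concentration at which its free energy is quoted. At the molar standard state, the harmonic free energy shows a barrier in free energy (harmonic, 1 M) above the reactant at its lowest located minimum at ωB97M-V/def2-TZVP//B3LYP-D3(BJ)/def2-SVP in the gas phase that comes to 35.4 kcal/mol. The Grimme treatment at that state has a barrier in free energy (low modes after Grimme, 1 M) above the reactant at its lowest located minimum at ωB97M-V/def2-TZVP//B3LYP-D3(BJ)/def2-SVP in the gas phase that comes to 35.6 kcal/mol.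

B: At the level of the geometries, what do those kinds do?

A: Going from electronic energy to electronic energy with zero-point energy at B3LYP-D3(BJ)/def2-SVP in the gas phase lowers the barrier, counted from the reactant at its lowest located minimum, by 2.7 kcal/mol. Going from electronic energy to free energy (harmonic, 1 atm) at B3LYP-D3(BJ)/def2-SVP in the gas phase lowers the barrier, counted from the reactant at its lowest located minimum, by 3.3 kcal/mol.

B: Same geometries, other levels?

A: On the geometries optimised at B3LYP-D3(BJ)/def2-SVP, the saddle point's and those of the minima on both sides, the barrier in electronic energy above the reactant at its lowest located minimum in the gas phase comes to 31.9 kcal/mol at B3LYP-D3(BJ)/def2-SVP, 31.5 kcal/mol at B3LYP/6-31G(d), 38.6 kcal/mol at M06-2X/6-311+G(d,p), 41.0 kcal/mol at M06-2X/6-31G(d) and 38.7 kcal/mol at ωB97M-V/def2-TZVP.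

B: Set against the geometry's own level?

A: In electronic energy in the gas phase, the change from B3LYP-D3(BJ)/def2-SVP to B3LYP/6-31G(d)//B3LYP-D3(BJ)/def2-SVP moves the barrier, counted from the reactant at its lowest located minimum, by 0.4 kcal/mol, which counts as about the same. In electronic energy in the gas phase, the change from B3LYP-D3(BJ)/def2-SVP to M06-2X/6-311+G(d,p)//B3LYP-D3(BJ)/def2-SVP raises the barrier, counted from the reactant at its lowest located minimum, by 6.7 kcal/mol. In electronic energy in the gas phase, the change from B3LYP-D3(BJ)/def2-SVP to M06-2X/6-31G(d)//B3LYP-D3(BJ)/def2-SVP raises the barrier, counted from the reactant at its lowest located minimum, by 9.1 kcal/mol.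

B: Where does the step lead?

A: The path ends with a -4.8 kcal/mol reaction energy in electronic energy between the minima at the two ends of the path at ωB97M-V/def2-TZVP//B3LYP-D3(BJ)/def2-SVP in the gas phase. The geometry's own level has a -7.9 kcal/mol reaction energy in electronic energy between the minima at the two ends of the path at B3LYP-D3(BJ)/def2-SVP in the gas phase. The separated molecules show a -2.6 kcal/mol reaction energy in electronic energy between the separate, relaxed molecules of the two sides at ωB97M-V/def2-TZVP//B3LYP-D3(BJ)/def2-SVP in the gas phase. The blind forecast of -12.0 kcal/mol for the reaction energy in electronic energy between the separate, relaxed molecules of the two sides at ωB97M-V/def2-TZVP//B3LYP-D3(BJ)/def2-SVP in the gas phase was 9.4 kcal/mol too low.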